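The 4-bromophenyl member is drawn as `O=[C:9]1[CH2:4][C:1](c2ccc(Br)cc2)=[CH:5][CH2:8][O:3]1>>O=[C:9]=[O:3].Brc1ccc([C:1](=[CH2:4])[CH:5]=[CH2:8])cc1`, and the hydrogen member as `O=[C:9]1[CH2:4][CH:1]=[CH:5][CH2:8][O:3]1>>O=[C:9]=[O:3].[CH2:4]=[CH:1][CH:5]=[CH2:8]`. One class holds both reactions shown: taken from left to right as drawn, either one is a retro-hetero-Diels-Alder loss of carbon dioxide from a 3,6-dihydro-2-pyranone to a diene.

Both reactions have the same reacting framework. Each left-hand side is one six-membered ring holding an ester group and one carbon-carbon double bond. The ring runs from the carbonyl carbon C9 through the methylene carbon C4, then C1 and C5 of the double bond, and then the methylene carbon C8 to the ring oxygen O3, which is bonded to C9. Each right-hand side holds two molecules: carbon dioxide, made up of C9, O3 and the carbonyl oxygen, and an open-chain diene with the carbon chain C4, C1, C5, C8. C4-C9 breaks, and C8-O3 breaks. C4-C1 rises to a double bond, as does C5-C8, and O3-C9 rises to a double bond in carbon dioxide. C1-C5 drops to a single bond. The one changed group stands on C1: a 4-bromophenyl group in the 4-bromophenyl member, a hydrogen atom in the hydrogen member. On each side it sits on an atom whose bonds change: on the left-hand side C1 is a ring carbon of the double bond, next to C4; on the right-hand side it is an inner carbon of the diene, joined to C4 and C5.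

Lower means further towards the negative; at 1.0 kcal/mol or less apart, two reaction energies are too close to call; either member's reaction energy is a difference between the separate, relaxed molecules of the two sides: right-hand side less left-hand side; only the kind of energy changes; level and medium stay B3LYP-D3(BJ)/def2-SVP and the gas phase; structures are not part of the comparison: reactants and products are those of B3LYP-D3(BJ)/def2-SVP, and so are the harmonic frequencies; in the free energies the temperature is 298.15 K and each molecule is an ideal gas at 1 atm; both reactions split one molecule into two; the entropy gained with the new free motion enters only the free energy, with a minus sign. Taken in electronic energy, the reaction energy is 4.0 kcal/mol in the 4-bromophenyl member's case and 1.4 kcal/mol in the hydrogen member's: the hydrogen member is lower in reaction energy by 2.6 kcal/mol. The 4-bromophenyl member has a reaction energy of -10.5 kcal/mol in free energy, the hydrogen member one of -12.2 kcal/mol: the hydrogen member is lower in reaction energy by 1.7 kcal/mol. On paper, the hydrogen member's reaction forwards and the 4-bromophenyl member's backwards add up to an exchange, whose energy is the hydrogen member's reaction energy less the 4-bromophenyl member's. From electronic energy to free energy, -14.5 kcal/mol is the shift of the 4-bromophenyl member's reaction energy and -13.6 kcal/mol that of the hydrogen member's; that takes the difference from -2.6 kcal/mol to -1.7 kcal/mol: a change of 0.9 kcal/mol. The count for this class covers 300 pairs built from 247 reactions: a pair's difference changes by a median of 0.5 kcal/mol, against 14.4 kcal/mol for a reaction energy alone, both as sizes; in eight pairs out of ten the change is 1.2 kcal/mol or less; of 215 pairs with a lower member in electronic energy, that member is still the lower in free energy in 176, the other one in 1, and the call is too close in 38; this pair is part of that count. If the pair is a new one of this class, carry the difference in electronic energy over unchanged; eight times out of ten the difference in free energy lies within 1.2 kcal/mol of that; the lower member stays the lower in 176 of 215 pairs that can be ranked; one reaction energy alone shifts by 14.4 kcal/mol in the median, at least double the 0.5 kcal/mol of a difference; what is measured is the change of the kind of energy, not the error of the harmonic treatment. This pair: a change of 0.9 kcal/mol in the difference, within the 1.2 kcal/mol that covers eight pairs in ten; the hydrogen member stays the lower member, in electronic energy and in free energy.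

How often such an estimate holds was counted on some computed cases of the class; for further cases it may hold less often.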